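`COC(=O)[C:1](C)=[N+:7]=[N-:2].Br[C:5]#[CH:3]`

Student: If a paper quotes one barrier for this cycloaddition, how much does that number depend on the level named beside it?

Tutor: Start with the ring in which the bonds change. At the saddle point the reacting atoms C1, N7, N2, C5 and C3 form a ring of five atoms, with the ester carbonyl group s-trans to the C1-N7 double bond. The whole step reads `COC(=O)[C:1](C)=[N+:7]=[N-:2].Br[C:5]#[CH:3]>>COC(=O)[C@:1]1(C)[N:7]=[N:2][C:5](Br)=[CH:3]1`. One molecule is `COC(=O)[C:1](C)=[N+:7]=[N-:2]`. In it C1 bears a methyl group and the ester group and is joined to N7, and N7 is joined to the end nitrogen N2. The other molecule is `Br[C:5]#[CH:3]`, where C5 carries the bromine and C3 carries the hydrogen.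

Two bonds form: C1-C3 is a new bond, and N2-C5 is a new bond. That joins the carbon end of one molecule to the hydrogen-bearing carbon of the other, and the nitrogen end to the brominated carbon. Within the drawn structures, C1-N7 drops to a single bond, and the triple bond C3-C5 is drawn as a double bond in the product `COC(=O)[C@@]1(C)C=C(Br)N=N1`. The product has a drawn ring of five members, with the bromine next to nitrogen.

The saddle point and the minima on both sides were optimised at B3LYP-D3(BJ)/def2-SVP in the gas phase. Every other level is a single point on those structures. As a convention for what comes next, energies are given in electronic energy at B3LYP-D3(BJ)/def2-SVP in the gas phase, unless something else is named, and a barrier is counted from the separated molecules.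

Now the open questions. What does a different basis set beside the same functional name do to the barrier? What does a different functional name do?

Take the shifts before the barriers, beginning with the two levels that keep the functional name of the geometry. For the Pople-type basis set, the calculation finds that in electronic energy in the gas phase, the change from B3LYP-D3(BJ)/def2-SVP to B3LYP-D3(BJ)/6-31G(d)//B3LYP-D3(BJ)/def2-SVP lowers the barrier, counted from the separated molecules, by 1.6 kcal/mol. For the triple-zeta basis set, in electronic energy in the gas phase, the change from B3LYP-D3(BJ)/def2-SVP to B3LYP-D3(BJ)/def2-TZVP//B3LYP-D3(BJ)/def2-SVP raises the barrier, counted from the separated molecules, by 2.2 kcal/mol.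

Then the two levels with another functional name. In electronic energy in the gas phase, the change from B3LYP-D3(BJ)/def2-SVP to M06-2X/def2-TZVP//B3LYP-D3(BJ)/def2-SVP raises the barrier, counted from the separated molecules, by 5.4 kcal/mol. With the remaining level, in electronic energy in the gas phase, the change from B3LYP-D3(BJ)/def2-SVP to ωB97X-D/def2-SVP//B3LYP-D3(BJ)/def2-SVP raises the barrier, counted from the separated molecules, by 3.4 kcal/mol.

How high, then, is the barrier at each of these levels? The geometry's own level yields a barrier of 13.2 kcal/mol in electronic energy above the separated molecules at B3LYP-D3(BJ)/def2-SVP in the gas phase. The single points come in the order of the shifts. Computed on the same set of structures is a barrier of 11.6 kcal/mol in electronic energy above the separated molecules at B3LYP-D3(BJ)/6-31G(d)//B3LYP-D3(BJ)/def2-SVP in the gas phase. Next stands a barrier of 15.5 kcal/mol in electronic energy above the separated molecules at B3LYP-D3(BJ)/def2-TZVP//B3LYP-D3(BJ)/def2-SVP in the gas phase. After it comes a barrier of 18.6 kcal/mol in electronic energy above the separated molecules at M06-2X/def2-TZVP//B3LYP-D3(BJ)/def2-SVP in the gas phase. The remaining single point gives a barrier of 16.6 kcal/mol in electronic energy above the separated molecules at ωB97X-D/def2-SVP//B3LYP-D3(BJ)/def2-SVP in the gas phase.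

The reaction energies deserve a paragraph of their own. For the geometry's own level the result is a reaction energy in electronic energy between the separate, relaxed molecules of the two sides at B3LYP-D3(BJ)/def2-SVP in the gas phase that comes to -49.5 kcal/mol. The first single point has a reaction energy in electronic energy between the separate, relaxed molecules of the two sides at B3LYP-D3(BJ)/6-31G(d)//B3LYP-D3(BJ)/def2-SVP in the gas phase that comes to -54.5 kcal/mol. Beside it stands a reaction energy in electronic energy between the separate, relaxed molecules of the two sides at B3LYP-D3(BJ)/def2-TZVP//B3LYP-D3(BJ)/def2-SVP in the gas phase that comes to -44.8 kcal/mol. Then there is a reaction energy in electronic energy between the separate, relaxed molecules of the two sides at M06-2X/def2-TZVP//B3LYP-D3(BJ)/def2-SVP in the gas phase that comes to -47.2 kcal/mol. The list closes with a reaction energy in electronic energy between the separate, relaxed molecules of the two sides at ωB97X-D/def2-SVP//B3LYP-D3(BJ)/def2-SVP in the gas phase that comes to -55.0 kcal/mol.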